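In the step `CC(=O)C[S:3]C.C[CH:8](C)[Cl:5]>>CC(=O)C[S@@+:3](C)[CH:8](C)C.[Cl-:5]`, the sulfur S3 carries a methyl group and a methylene that leads on to a ketone carbonyl, while the carbon C8 carries two methyl groups, one hydrogen and the chlorine Cl5. As drawn, from left to right, this step is a bimolecular alkylation of a sulfide by an alkyl halide to a sulfonium salt. The S3-C8 bond forms and the C8-Cl5 bond breaks. Two neutral molecules stand on the left; on the right, S3 bears a positive formal charge and Cl5 has become a chloride anion.

What should such a step cost? The forecaster pictured a lone pair of S3 attacking C8 from the side opposite Cl5. It reasoned that the two methyl groups on C8 would raise the barrier relative to a methyl or primary electrophile. Chloride was expected to be a moderate leaving group. The forecaster thought that the methylene next to the ketone would make the sulfur a slightly poorer nucleophile. For the overall energy, the forecaster reasoned that two neutral molecules would be turning into a cation and an anion. It expected the surrounding medium to stabilise the separated ions, though not enough to make the charge separation downhill. It also judged that the isopropyl group on the charged sulfur would make the cation less favourable. The forecaster concluded that the step would be uphill.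

What follows is electronic energy at ωB97M-V/def2-TZVP on geometries from B3LYP-D3(BJ)/ma-def2-SVP (with p functions on hydrogen) in a conductor-like polarizable continuum model of acetonitrile wherever nothing else is named, with each barrier counted from the separated molecules; the geometries were optimised in that medium too. The saddle point of this step stands at a barrier of 24.7 kcal/mol in electronic energy above the separated molecules at ωB97M-V/def2-TZVP//B3LYP-D3(BJ)/ma-def2-SVP (with p functions on hydrogen) in a conductor-like polarizable continuum model of acetonitrile. On the height of that saddle point, the blind forecast of 31.0 kcal/mol for the barrier in electronic energy above the separated molecules at ωB97M-V/def2-TZVP//B3LYP-D3(BJ)/ma-def2-SVP (with p functions on hydrogen) in a conductor-like polarizable continuum model of acetonitrile came out 6.3 kcal/mol too high.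

The same saddle point can be quoted in other kinds of energy. Zero-point energy brings a barrier of 24.2 kcal/mol in electronic energy with zero-point energy above the separated molecules at ωB97M-V/def2-TZVP//B3LYP-D3(BJ)/ma-def2-SVP (with p functions on hydrogen) in a conductor-like polarizable continuum model of acetonitrile. Enthalpy comes next, with a barrier of 24.8 kcal/mol in enthalpy above the separated molecules at ωB97M-V/def2-TZVP//B3LYP-D3(BJ)/ma-def2-SVP (with p functions on hydrogen) in a conductor-like polarizable continuum model of acetonitrile. The harmonic treatment of free energy yields a barrier of 34.5 kcal/mol in free energy (harmonic, 1 atm) above the separated molecules at ωB97M-V/def2-TZVP//B3LYP-D3(BJ)/ma-def2-SVP (with p functions on hydrogen) in a conductor-like polarizable continuum model of acetonitrile. The treatment of low modes after Grimme places the entropy of each vibration between that of a harmonic oscillator and that of a free rotor, the softer vibrations standing closer to the rotor, while zero-point energy and enthalpy stay harmonic. This treatment arrives at a barrier of 36.0 kcal/mol in free energy (low modes after Grimme, 1 atm) above the separated molecules at ωB97M-V/def2-TZVP//B3LYP-D3(BJ)/ma-def2-SVP (with p functions on hydrogen) in a conductor-like polarizable continuum model of acetonitrile. The standard state is the remaining choice, and the harmonic treatment then has a barrier of 32.6 kcal/mol in free energy (harmonic, 1 M) above the separated molecules at ωB97M-V/def2-TZVP//B3LYP-D3(BJ)/ma-def2-SVP (with p functions on hydrogen) in a conductor-like polarizable continuum model of acetonitrile. The Grimme treatment, in turn, has a barrier of 34.1 kcal/mol in free energy (low modes after Grimme, 1 M) above the separated molecules at ωB97M-V/def2-TZVP//B3LYP-D3(BJ)/ma-def2-SVP (with p functions on hydrogen) in a conductor-like polarizable continuum model of acetonitrile. The same passage can be followed at the level of the geometries, where going from electronic energy to free energy (harmonic, 1 M) at B3LYP-D3(BJ)/ma-def2-SVP (with p functions on hydrogen) in a conductor-like polarizable continuum model of acetonitrile raises the barrier, counted from the separated molecules, by 7.9 kcal/mol.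

The electronic level can be varied as well, on unchanged structures. Set side by side, the barrier in electronic energy above the separated molecules in a conductor-like polarizable continuum model of acetonitrile, always with the saddle point and the minima on both sides as optimised at B3LYP-D3(BJ)/ma-def2-SVP (with p functions on hydrogen), comes to 15.0 kcal/mol at B3LYP-D3(BJ)/ma-def2-SVP (with p functions on hydrogen), 22.6 kcal/mol at PBE0-D3(BJ)/def2-TZVP, 24.6 kcal/mol at ωB97X-D/def2-TZVP and 24.7 kcal/mol at ωB97M-V/def2-TZVP.

Where the step leads is the last question. The path ends on a -2.8 kcal/mol reaction energy in electronic energy between the minima at the two ends of the path at B3LYP-D3(BJ)/ma-def2-SVP (with p functions on hydrogen) in a conductor-like polarizable continuum model of acetonitrile. The calculation also has a 0.8 kcal/mol reaction energy in electronic energy between the minima at the two ends of the path at ωB97M-V/def2-TZVP//B3LYP-D3(BJ)/ma-def2-SVP (with p functions on hydrogen) in a conductor-like polarizable continuum model of acetonitrile. Separating the partners gives a 3.4 kcal/mol reaction energy in electronic energy between the separate, relaxed molecules of the two sides at ωB97M-V/def2-TZVP//B3LYP-D3(BJ)/ma-def2-SVP (with p functions on hydrogen) in a conductor-like polarizable continuum model of acetonitrile. The blind forecast of 16.0 kcal/mol for the reaction energy in electronic energy between the separate, relaxed molecules of the two sides at ωB97M-V/def2-TZVP//B3LYP-D3(BJ)/ma-def2-SVP (with p functions on hydrogen) in a conductor-like polarizable continuum model of acetonitrile came out 12.6 kcal/mol too high.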